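`C/C=[C:5](/O)[O:4]/[CH:3]=[N:2]/N`

The ring of atoms in which the bonds change at the saddle point has four members, C5, O4, C3 and N2, in the step `C/C=[C:5](/O)[O:4]/[CH:3]=[N:2]/N>>C/C=[C:5](/O)[N:2](N)[CH:3]=[O:4]`. Sorted by what happens to the bonds, this step stands with steps that start from one molecule, from two public data sets, recomputed at one level, in which likewise a carbon-nitrogen bond forms, a carbon-oxygen bond breaks, a carbon-oxygen single bond becomes a double bond and a carbon-nitrogen double bond becomes a single bond. For the class it counts which bonds change and which of them share an atom, nothing else in the molecule; no member has more than 9 non-hydrogen atoms.

The reactant is one open-chain molecule, drawn without formal charges. C5 is an alkene carbon with three neighbours: the oxygen of a hydroxyl group, O4, and the other alkene carbon, which bears a methyl group and one hydrogen. O4 is a two-coordinate oxygen that links C5 to C3. C3 bears one hydrogen and is joined to N2 by a double bond. N2 bears an amino group, which makes the end of the chain a nitrogen-nitrogen single bond. Along the chain, C5 and N2 stand three bonds apart, through O4 and C3. C5-N2 forms and C5-O4 breaks. C3-O4 rises to a double bond, and C3-N2 drops to a single bond. Reactant and product are isomers. What is new in the product is a formyl group, made of C3, its hydrogen and O4, which stands on N2. C5 now bears N2 where it bore O4, and N2 bears three groups: C5, C3 and the amino group.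

Both barriers count from the minimum at the reactant end of the path, at B3LYP-D3(BJ)/def2-SVP, with geometries and harmonic frequencies of that level, as an ideal gas at 298.15 K and 1 atm; in this class one molecule passes through the saddle point. To the electronic barrier are added the changes in zero-point energy and thermal enthalpy and the entropy term, which is minus the temperature times the change in entropy. This step's barrier is 53.0 kcal/mol in electronic energy and 50.9 kcal/mol in free energy: a correction of -2.1 kcal/mol. A lone molecule gives up neither its translation nor much of its rotation on the way up, so the entropy term stays small: -0.1 kcal/mol. 46 of this class's steps give a median correction of -1.9 kcal/mol; their middle four fifths span -3.6 kcal/mol to -0.4 kcal/mol; the step told here lies inside that range. To estimate a further step of this class, take 1.9 kcal/mol off its electronic barrier and expect to be within 1.7 kcal/mol, as for at least four in five counted steps. Here: 53.0 kcal/mol less 1.9 kcal/mol leaves 51.1 kcal/mol, against 50.9 kcal/mol computed: 0.2 kcal/mol apart, inside the margin.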